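`COC(=O)[c:6]1[n:9][n:3][n:5](C(F)(F)F)[n:2]1`

The ester group sits on C6 and the trifluoromethyl group sits on N5, in a ring that has five atoms as drawn. The step reads `COC(=O)[c:6]1[n:9][n:3][n:5](C(F)(F)F)[n:2]1>>COC(=O)[C:6]#[N+:2][N-:5]C(F)(F)F.[N:9]#[N:3]`. The step drawn here, read from left to right, is a loss of dinitrogen from a 2,5-disubstituted tetrazole to a nitrile imine. Two bonds break, C6-N9 and N5-N3. On the right, N9 and N3 have left as dinitrogen, and C6, N2 and N5 remain in an open chain that carries both groups.

Before any number, what has to be known? What does the ring give up, and what does it gain? The forecaster reasoned that the cost would lie in giving up the aromatic ring and building a high-energy dipole. The gain should come from the strong triple bond of dinitrogen. The ester group on C6 should spread the negative charge developing at the carbon end of the dipole, and that should lower the barrier slightly. The forecaster judged that the trifluoromethyl group on N5 would make the extrusion a bit easier through its inductive pull. The forecaster reasoned that the lost ring and the reactive dipole would leave the products above the reactant. The strong dinitrogen bond should keep that climb in check.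

How high is the saddle point, then, and in which energy? A convention has to come first: what follows is electronic energy at ωB97M-V/def2-TZVP on geometries from B3LYP-D3(BJ)/def2-SVP in the gas phase wherever nothing else is named, with each barrier counted from the reactant at its lowest located minimum. The calculation places the saddle point at a barrier of 34.7 kcal/mol in electronic energy above the reactant at its lowest located minimum at ωB97M-V/def2-TZVP//B3LYP-D3(BJ)/def2-SVP in the gas phase. As for the height of that climb, the blind forecast of 43.0 kcal/mol for the barrier in electronic energy above the reactant at its lowest located minimum at ωB97M-V/def2-TZVP//B3LYP-D3(BJ)/def2-SVP in the gas phase lies 8.3 kcal/mol over the calculated value.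

Does one saddle point have just one barrier? Bare electronic energy leaves vibration out of the count. Zero-point energy is the energy of vibration that a molecule keeps even in its lowest state. With that term included, the calculation arrives at a barrier of 31.2 kcal/mol in electronic energy with zero-point energy above the reactant at its lowest located minimum at ωB97M-V/def2-TZVP//B3LYP-D3(BJ)/def2-SVP in the gas phase. Enthalpy is the next correction, and it brings a barrier of 32.0 kcal/mol in enthalpy above the reactant at its lowest located minimum at ωB97M-V/def2-TZVP//B3LYP-D3(BJ)/def2-SVP in the gas phase. The harmonic treatment of free energy brings a barrier of 30.2 kcal/mol in free energy (harmonic, 1 atm) above the reactant at its lowest located minimum at ωB97M-V/def2-TZVP//B3LYP-D3(BJ)/def2-SVP in the gas phase. What of the low modes? Treated after Grimme, they give a barrier of 30.4 kcal/mol in free energy (low modes after Grimme, 1 atm) above the reactant at its lowest located minimum at ωB97M-V/def2-TZVP//B3LYP-D3(BJ)/def2-SVP in the gas phase. And the standard state? The harmonic count at the other standard state shows a barrier of 30.2 kcal/mol in free energy (harmonic, 1 M) above the reactant at its lowest located minimum at ωB97M-V/def2-TZVP//B3LYP-D3(BJ)/def2-SVP in the gas phase. The Grimme count at that state shows a barrier of 30.4 kcal/mol in free energy (low modes after Grimme, 1 M) above the reactant at its lowest located minimum at ωB97M-V/def2-TZVP//B3LYP-D3(BJ)/def2-SVP in the gas phase.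

From where is the climb counted? The minimum at the reactant end of the path is a starting point of its own, and the count from there shows a barrier of 34.7 kcal/mol in electronic energy above the minimum at the reactant end of the path at ωB97M-V/def2-TZVP//B3LYP-D3(BJ)/def2-SVP in the gas phase.

Where does the step lead? The path has a reaction energy in electronic energy between the minima at the two ends of the path at B3LYP-D3(BJ)/def2-SVP in the gas phase that comes to 6.7 kcal/mol. The same path has a reaction energy in electronic energy between the minima at the two ends of the path at ωB97M-V/def2-TZVP//B3LYP-D3(BJ)/def2-SVP in the gas phase that comes to 7.9 kcal/mol. The separated molecules have a reaction energy in electronic energy between the separate, relaxed molecules of the two sides at ωB97M-V/def2-TZVP//B3LYP-D3(BJ)/def2-SVP in the gas phase that comes to 9.7 kcal/mol. The blind forecast of 15.0 kcal/mol for the reaction energy in electronic energy between the separate, relaxed molecules of the two sides at ωB97M-V/def2-TZVP//B3LYP-D3(BJ)/def2-SVP in the gas phase lies 5.3 kcal/mol over the calculated value.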